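`C[C:3](=[CH2:6])/[CH:7]=[CH:5]/Cl.N#C[C:1]#[CH:8]`

Two bonds have to be made, C6-C1 and C5-C8, and none has to be broken outright, as you can read from `C[C:3](=[CH2:6])/[CH:7]=[CH:5]/Cl.N#C[C:1]#[CH:8]>>C[C:3]1=[CH:7][C@H:5](Cl)[CH:8]=[C:1](C#N)[CH2:6]1`. The step drawn here, read from left to right, is a Diels-Alder reaction with an alkyne as the dienophile.

What are the two molecules? On the left you have `[CH2:6]=[C:3](C)/[CH:7]=[CH:5]/Cl`, a chain of four carbons, C6, C3, C7 and C5, with double bonds C6-C3 and C7-C5 joined by the single bond C3-C7. C6 is a methylene end. C3 carries a methyl group. C7 carries one hydrogen, and C5 carries one hydrogen and the chlorine; the double bond at that end of the chain is drawn trans. The partner is `[CH:8]#[C:1]C#N`, with the triple bond C1-C8. C8 is the terminal carbon and bears one hydrogen, and C1 bears the cyano group.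

Which end meets which? C6, the methylene end, bonds to C1, the carbon with the cyano group. C5, the carbon with the chlorine, bonds to C8, the carbon with the hydrogen.

And the bonds already there? C6-C3 drops to a single bond. C7-C5 drops to a single bond. C3-C7 rises to a double bond. C1-C8 drops to a double bond. The methyl group, the chlorine and the cyano group stay on the carbons that carry them. At the saddle point the reacting atoms form a ring of six atoms: C1, C8, C5, C7, C3 and C6.

Now the product, `C[C:3]1=[CH:7][C@H:5](Cl)[CH:8]=[C:1](C#N)[CH2:6]1`. What is new in it is a six-membered carbon ring with two double bonds, and C5, which bears the chlorine and a hydrogen, is a stereocentre, drawn in one configuration.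

B3LYP-D3(BJ)/def2-SVP for energies, geometries and harmonic frequencies alike, ideal gases at 298.15 K and 1 atm each; in this class two molecules meet at the saddle point, and barriers count from the separated molecules. The Gibbs free energy of activation is the electronic barrier plus the changes in zero-point energy and thermal enthalpy, plus the entropy term, which is minus the temperature times the change in entropy. The barrier goes from 14.1 kcal/mol in electronic energy to 25.5 kcal/mol in free energy: by +11.4 kcal/mol. By itself the entropy term is +11.4 kcal/mol: two molecules that moved freely are one unit at the saddle point, and that motion is now vibration. Over 78 counted reactions of the class: a median of +12.2 kcal/mol, +11.3 kcal/mol to +12.6 kcal/mol for four in five; here it lies inside that range. What to try on a further reaction of the class: add 12.2 kcal/mol, allow a margin of 0.9 kcal/mol; at least four cases in five stayed inside that. For this reaction the sum is 26.3 kcal/mol, the computed barrier 25.5 kcal/mol: a gap of 0.8 kcal/mol, inside the margin.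

How often such an estimate holds was counted on some computed cases of the class; for further cases it may hold less often.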